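`C1CC1[C:4]#[N+:3][O-:5].COC[C:7]#[CH:8]>>COC[c:7]1[c:4](C2CC2)[n:3][o:5][cH:8]1`

`C[C:4]#[N+:3][O-:5].COC[C:7]#[CH:8]>>COC[c:7]1[c:4](C)[n:3][o:5][cH:8]1`

One class holds both reactions shown: taken from left to right as drawn, either one is a 1,3-dipolar cycloaddition of a nitrile oxide to an alkyne.

The one change between the two reactions is the group on C4: the cyclopropyl member carries a cyclopropyl group there, the methyl member a methyl group. On the left-hand side of each reaction stand two separate molecules. One is the nitrile oxide, an open chain in which C4 is triple-bonded to N3 and N3 is bonded to O5, with a formal plus charge on N3 and a formal minus charge on O5. The other is the same alkyne in both members: C7 is triple-bonded to C8, C8 carries a hydrogen, and C7 carries a methoxymethyl group. On the right-hand side stands one molecule, with a five-membered ring of C4, N3, O5, C8 and C7. It has two bonds that the left-hand side lacks: C4-C7 and O5-C8. Both triple bonds are gone: the ring draws C4-N3 and C7-C8 as ring bonds. Both formal charges are gone as well. The changed group sits directly on C4, an atom whose bonds change, on both sides of the arrow. On the right-hand side C4 is a ring atom next to C7, which holds the methoxymethyl group.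

Reactants and products keep the structures optimised at B3LYP-D3(BJ)/def2-SVP, where their harmonic frequencies are computed as well; reaction energies are ranked with their signs, the more negative being the lower, and not ranked at 1.0 kcal/mol or less apart; only the kind of energy changes; level and medium stay B3LYP-D3(BJ)/def2-SVP and the gas phase; for both members the reaction energy is taken between the separate, relaxed molecules of the two sides, right-hand side less left-hand side; the conditions behind a free energy are an ideal gas at 1 atm for each molecule, and 298.15 K; a product that is one molecule has less free motion than the two reactants had, and only the free energy counts that loss of entropy.

The reaction energies in electronic energy are -83.5 kcal/mol (the cyclopropyl member) and -82.2 kcal/mol (the methyl member); the difference comes to 1.3 kcal/mol, and the lower value belongs to the cyclopropyl member.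

In free energy, -65.0 kcal/mol is computed as the reaction energy of the cyclopropyl member, -64.7 kcal/mol as that of the methyl member: a difference of 0.3 kcal/mol, too close to call.

Run the methyl member's reaction forwards and the cyclopropyl member's backwards, on paper: the energy of that exchange is the methyl member's reaction energy less the cyclopropyl member's.

The cyclopropyl member's reaction energy shifts by +18.5 kcal/mol between electronic energy and free energy; the methyl member's shifts by +17.5 kcal/mol; that takes the difference from +1.3 kcal/mol to +0.3 kcal/mol: a change of 1.0 kcal/mol.

For 245 counted pairs from 172 reactions of the class, the median shift of a reaction energy is 17.8 kcal/mol in size, the median change of a difference 0.7 kcal/mol; eight in ten differences change by 1.3 kcal/mol or less; 156 pairs can be ranked in electronic energy, and in free energy the ranking is unchanged in 143, reversed in none and lost, as too close, in 13; the pairs counted for the class include this pair.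

Given a further pair from this class, no correction is applied: the difference in electronic energy is taken over in free energy, and eight times out of ten that misses by 1.3 kcal/mol or less; in 143 of the 156 ranked pairs the lower member stays the same; single reaction energies are shifted at least twice as much, 17.8 kcal/mol against 0.7 kcal/mol in the median; the counts compare one setting with the other and give no verdict on the harmonic treatment.

This pair's own difference changes by 1.0 kcal/mol between the two settings, within the rule's 1.3 kcal/mol; in electronic energy the lower reaction energy belongs to the cyclopropyl member; in free energy the call is too close.

How often such an estimate holds was counted on some computed cases of the class; for further cases it may hold less often.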